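Which bonds change in `C[CH:8](C)[S:5][S@:3](c1cccc(Cl)c1)=[O:1]>>C[C:8](C)=[S:5].Clc1cccc([S:3][OH:1])c1`, and how high is the barrier of this step? H8-O1 has to be made, and H8-C8 and S5-S3 have to be broken. The step drawn here, read from left to right, is a syn elimination of a thiosulfinate over five centres, giving a thiocarbonyl compound and a sulfenic acid. The reactant is a thiosulfinate in which S3 carries three groups: O1, drawn double-bonded to it; a phenyl ring with a chlorine meta to the sulfur; and S5. S3 is a stereocentre as drawn. S5 is bonded to S3 and to C8, the central carbon of an isopropyl group, and C8 bears two methyl groups and H8. O1 is linked to C8 through S3 and S5, and H8 passes from C8 to O1. At the saddle point the reacting atoms H8, C8, S5, S3 and O1 form a ring of five atoms. In the thiocarbonyl compound, C8-S5 rises to a double bond, and C8 now bears the two methyl groups and S5 alone. In the sulfenic acid, S3-O1 drops to a single bond; S3 now bears the aryl ring and O1, and O1 bears the former H8. Counted from the reactant at its lowest located minimum: electronic energies, gas phase, geometries from B3LYP-D3(BJ)/def2-SVP throughout. This step's barrier is 15.8 kcal/mol at B3LYP/def2-SVP and 17.2 kcal/mol at B3LYP-D3(BJ)/def2-SVP: it moves by +1.4 kcal/mol. In its class the 96 steps computed alike have a median move of +0.7 kcal/mol; between +0.1 kcal/mol and +1.9 kcal/mol fall eight of ten moves: this step lies inside that span. The class's median move, +0.7 kcal/mol, is smaller than the allowance, so it is the allowance that counts; what carries over to a next step computed alike is the barrier at B3LYP/def2-SVP plus the class's median, with an allowance of 1.2 kcal/mol, as an estimate of the barrier at B3LYP-D3(BJ)/def2-SVP: for eight of ten or more of the counted steps the allowance was enough. This step's own barriers, 15.8 kcal/mol at B3LYP/def2-SVP and 17.2 kcal/mol at B3LYP-D3(BJ)/def2-SVP, differ by 1.4 kcal/mol; the sum with the median, 16.5 kcal/mol, is 0.7 kcal/mol off, within the allowance. The 96 steps counted do not include this step. A basis as small as def2-SVP describes oxidised sulfur poorly. B3LYP-D3(BJ)/def2-SVP puts this step's barrier too low: on the same geometries ωB97M-V/def2-TZVP gives 29.9 kcal/mol.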